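`[CH2:8]=[O+:9][O-:4].COC(=O)[C:6](F)=[CH2:2]`

Study notes, starting from the drawing and the groups at the reacting atoms: C6 of the alkene carries a fluorine and the methoxycarbonyl group, while C2 is a bare methylene end. The whole step as drawn: `[CH2:8]=[O+:9][O-:4].COC(=O)[C:6](F)=[CH2:2]>>COC(=O)[C@@:6]1(F)[O:4][O:9][CH2:8][CH2:2]1`. The step drawn here, read from left to right, is a 1,3-dipolar cycloaddition of a carbonyl oxide to an alkene. Left side, two molecules. `[CH2:8]=[O+:9][O-:4]` is the carbonyl oxide, a chain of three heavy atoms: C8 is a methylene end double-bonded to O9, O9 carries the formal positive charge, and the terminal O4 carries the formal negative charge. `[CH2:2]=[C:6](F)C(=O)OC` is the alkene, a methyl ester whose double bond C2-C6 stands directly on the ester's carbonyl carbon. Right side, one molecule: `COC(=O)[C@:6]1(F)[CH2:2][CH2:8][O:9][O:4]1`, a saturated ring of five atoms, three carbons and two neighbouring oxygens. Two bonds are new on the product side. C8-C2 forms between the two methylene carbons, and O4-C6 forms between the terminal oxygen and the carbon bearing fluorine. Gone is the second bond of each double bond: C8-O9 drops to a single bond, and C2-C6 drops to a single bond. The formal charges on O9 and O4 are gone as well. C6 is the one stereocentre of the product, drawn with a defined configuration. A single level serves throughout, B3LYP-D3(BJ)/def2-SVP in the gas phase, for geometries and harmonic frequencies too; throughout this class two molecules become one; a reaction energy here is the product side's energy less the reactant side's, taken between the separate, relaxed molecules of the two sides. This step's reaction energy is -71.4 kcal/mol in electronic energy and -66.6 kcal/mol with zero-point energy: a correction of +4.8 kcal/mol. Every vibration keeps some energy even at absolute zero, its zero-point energy; one molecule made from two has more vibrations than the two had together. Class aside, over 22,029 computed steps in which two molecules become one, none larger than 28 non-hydrogen atoms, the corrections centre on a median of +4.5 kcal/mol, with four in five between +3.4 kcal/mol and +5.6 kcal/mol; without a class to go by, the estimate is the electronic reaction energy plus 4.5 kcal/mol, give or take 1.1 kcal/mol. That margin comes from the classes counted, most of them cycloadditions, and holds less often outside them. Set apart as this class, 241 counted steps show a median correction of +5.1 kcal/mol, with +4.5 kcal/mol to +5.5 kcal/mol for four in five; this step lies inside that range. To estimate the reaction energy with zero-point energy of a further step of this class, add 5.1 kcal/mol to its electronic reaction energy and allow 0.6 kcal/mol, that range's farthest reach from its median; such a margin covers the correction alone and says nothing of how accurate either reaction energy is. For this step the count of molecules alone leads to -66.9 kcal/mol, the calculation to -66.6 kcal/mol: a gap of 0.3 kcal/mol, inside the count's margin of 1.1 kcal/mol. By the class's median, -71.4 kcal/mol plus 5.1 kcal/mol, the estimate for this step is -66.3 kcal/mol: a gap of 0.3 kcal/mol to the computed -66.6 kcal/mol, inside the class's margin of 0.6 kcal/mol; here the two rules come equally near.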